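Let us begin at the reactant end of the path, where every bond is still as drawn. You have two molecules in front of you, the azide `[N-]=[N+]=Nc1cccc([N+](=O)[O-])c1` and the alkyne `C#COC`. Here is the step with its labels: `O=[N+]([O-])c1cccc([N:8]=[N+:1]=[N-:6])c1.CO[C:2]#[CH:9]>>CO[c:2]1[n:6][n:1][n:8](-c2cccc([N+](=O)[O-])c2)[cH:9]1`. The step drawn here, read from left to right, is a 1,3-dipolar cycloaddition of an azide to an alkyne.

Take the azide first. Its three nitrogens form a chain: N8 is bonded to the benzene ring, N1 stands in the middle with a formal positive charge, and N6 is the end atom with a formal negative charge. The same ring carries a nitro group, meta to N8. Now turn to the alkyne. C2 and C9 share the triple bond; C2 carries the methoxy group and C9 carries a hydrogen.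

Next, compare the two sides of the arrow. On the right, N8 is bonded to C9 and N6 is bonded to C2, so two bonds form, N8-C9 and N6-C2. Count round the product `CO[c:2]1[cH:9][n:8](-c2cccc([N+](=O)[O-])c2)[n:1][n:6]1` and you find a five-membered ring. In that product the aryl group is still on N8, the methoxy group is still on C2, and the hydrogen is still on C9.

The drawing tells you which atoms meet. For the path itself you need two conventions. For the energies, unless something else is named, barriers are counted from the complex of the two partners and given in electronic energy, in the gas phase, at B3LYP-D3(BJ)/def2-SVP. For the bonds, by bond order is meant the Wiberg bond order in the IAO basis, by charge the IAO charge.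

Now walk along the path, and keep your eye on the pairs N8, C9 and N6, C2. For these atoms, at 25% of the stretch of the path in which the bonds change, the electronic energy at B3LYP-D3(BJ)/def2-SVP in the gas phase is 22.3 kcal/mol above the complex of the two partners, with N8-C9 at 2.27 Å (bond order 0.22), N6-C2 at 2.28 Å (0.23).

Where does the transition state for N8-C9 and N6-C2 lie? The transition state lies at 28% of the stretch of the path in which the bonds change. How high is the barrier on the way to N8-C9 and N6-C2? The calculation finds a 22.5 kcal/mol barrier above the complex of the two partners, in electronic energy at B3LYP-D3(BJ)/def2-SVP in the gas phase. Beside it stands a 27.3 kcal/mol barrier above the complex of the two partners, in electronic energy at ωB97M-V/def2-TZVP//B3LYP-D3(BJ)/def2-SVP in the gas phase. And how far have N8-C9 and N6-C2 come at that saddle point? At the transition state the two forming bonds stand, on average, at 21% of their change in bond order; under 40% counts as early and over 60% as late, so it is early; the per cent of the stretch measures something else, the place on the way. Along the path the bonds change in one stage.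

Past the transition state, for the same pairs N8, C9 and N6, C2, at 77% of the stretch of the path in which the bonds change, the electronic energy at B3LYP-D3(BJ)/def2-SVP in the gas phase is 21.1 kcal/mol below the complex of the two partners, with N8-C9 at 1.74 Å (bond order 0.89), N6-C2 at 1.60 Å (0.98). From the point at 77% of that stretch the energy has 50.0 kcal/mol yet to fall to the minimum at the product end of the path. The step has a -71.1 kcal/mol reaction energy between the minima at the two ends of the path, in electronic energy at B3LYP-D3(BJ)/def2-SVP in the gas phase.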